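`COC(=O)C[N:4]=[N+:6]=[N-:5].FC(F)[C:2]#[CH:7]>>COC(=O)C[n:4]1[n:6][n:5][cH:7][c:2]1C(F)F`

`COC(=O)C[N:4]=[N+:6]=[N-:5].c1cc([C:2]#[CH:7])ccn1>>COC(=O)C[n:4]1[n:6][n:5][cH:7][c:2]1-c1ccncc1`

The pair shown is made of two reactions of a single class: from left to right as drawn, a 1,3-dipolar cycloaddition of an azide to an alkyne each time.

The one change between the two structures is the group on C2: the difluoromethyl member carries a difluoromethyl group there, the 4-pyridyl member a 4-pyridyl group. Each left-hand side holds two molecules. One is the azide, methyl azidoacetate, whose chain of three nitrogens runs N4, N6, N5, with N4 bonded to the methylene carbon of the ester and N5 at the free end. The other is a terminal alkyne, with C2 and C7 joined by a triple bond and a hydrogen on C7. Each right-hand side holds one molecule, a five-membered ring of three nitrogens and two carbons. Two bonds are new on the right-hand side, in both members: N4-C2 forms, and N5-C7 forms. The ring closes through them, and its atoms run N4, N6, N5, C7, C2. The drawing has no bond that breaks. C2-C7, a triple bond on the left-hand side, stands as a ring bond on the right-hand side, and N6-N5, the end of an open chain on the left-hand side, stands within the ring. The changed group is bonded directly to C2, one of the atoms whose bonds change. On the left-hand side that atom is an alkyne carbon; on the right-hand side it is a ring carbon bonded to N4 and C7.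

Reactants and products keep the structures optimised at B3LYP-D3(BJ)/def2-SVP, at whichever level their energy is computed; the reaction energies compared are electronic ones, for the gas phase; a reaction energy is, for both members, the difference between the separate, relaxed molecules of the two sides, left-hand side subtracted from right-hand side; lower means more negative or less positive, and a lower member is named only where the two differ by more than 1.0 kcal/mol.

At B3LYP-D3(BJ)/def2-SVP the reaction energy of the difluoromethyl member is -80.7 kcal/mol and that of the 4-pyridyl member -75.0 kcal/mol; the difluoromethyl member's reaction energy is the lower of the two, by 5.7 kcal/mol.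

At ωB97M-V/def2-TZVP the difluoromethyl member shows a reaction energy of -79.1 kcal/mol, the 4-pyridyl member one of -74.3 kcal/mol: a difference of 4.8 kcal/mol, and the difluoromethyl member lies lower.

Subtracting the difluoromethyl member's reaction energy from the 4-pyridyl member's gives the energy of a formal exchange: the 4-pyridyl member's reaction forwards, the difluoromethyl member's backwards.

The difluoromethyl member's reaction energy shifts by +1.6 kcal/mol between B3LYP-D3(BJ)/def2-SVP and ωB97M-V/def2-TZVP; the 4-pyridyl member's shifts by +0.7 kcal/mol; the difference reads +5.7 kcal/mol at B3LYP-D3(BJ)/def2-SVP and +4.8 kcal/mol at ωB97M-V/def2-TZVP and so changes by 0.9 kcal/mol.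

For this class the count runs over 420 pairs, which draw on 327 reactions: this change of level shifts a reaction energy by 0.6 kcal/mol and the difference within a pair by 0.4 kcal/mol, median sizes; in eight pairs out of ten the difference changes by at most 0.8 kcal/mol; a lower member is named at B3LYP-D3(BJ)/def2-SVP in 264 pairs; at ωB97M-V/def2-TZVP that member stays lower in 237, gives way in none, and the call is too close in 27; this pair is part of that count.

Given a further pair from this class, estimate the difference at ωB97M-V/def2-TZVP by the one at B3LYP-D3(BJ)/def2-SVP; eight times out of ten the two lie within 0.8 kcal/mol; the lower member stays the lower in 237 of 264 pairs that can be ranked; one reaction energy alone shifts by 0.6 kcal/mol in the median, more than the 0.4 kcal/mol of a difference but short of double; whether either level is right in itself, these counts do not say.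

Held against that rule, this pair's difference changes by 0.9 kcal/mol, outside the rule's 0.8 kcal/mol; at B3LYP-D3(BJ)/def2-SVP as at ωB97M-V/def2-TZVP, the lower reaction energy belongs to the difluoromethyl member.

How often such an estimate holds was counted on some computed cases of the class; for further cases it may hold less often.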